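What happens to the bonds when these two molecules meet in `Br[C:2]#[N+:5][O-:1].c1coc([CH:7]=[O:3])n1>>Br[C:2]1=[N:5][O:1][C@H:7](c2ncco2)[O:3]1`?

Start with the ring of five reacting atoms at the saddle point: C2, N5, O1, C7 and O3, taken in turn around it, with O3 joining back to C2. As drawn, from left to right, this step is a 1,3-dipolar cycloaddition of a nitrile oxide to a carbonyl group.

Now take the two molecules one at a time. The first, `[O-:1][N+:5]#[C:2]Br`, is an open chain of four heavy atoms. A bromine sits on C2, C2 is joined to N5 by a triple bond, and N5 is joined to O1 by a single bond. As drawn, N5 carries the formal positive charge and O1 the formal negative charge. C2 has no neighbours beyond the bromine and N5.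

The second molecule, `[O:3]=[CH:7]c1ncco1`, is an aldehyde on an oxazole ring. That ring has five members: one oxygen, one nitrogen and three carbons. C7 stands on the ring carbon that lies between the ring oxygen and the ring nitrogen. C7 carries one hydrogen and is joined to O3 by a double bond.

Two new bonds link the molecules. C2-O3 forms between the bromine-bearing carbon and the carbonyl oxygen, and O1-C7 forms between the oxygen of the nitrile oxide and the carbonyl carbon. In the same step, O3-C7 drops to a single bond. C2-N5 is drawn as a triple bond in the nitrile oxide and as a double bond in the product. The bonds of the oxazole ring stand outside the change, and the bromine stays on C2.

New in the product is a second five-membered ring, made of two carbons, two oxygens and one nitrogen, and its drawing carries no formal charges. C2 now bears the bromine and two ring neighbours, while C7 bears a hydrogen, the oxazole ring and two ring oxygens, and is drawn as a stereocentre of one configuration.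

In this class two molecules meet at the saddle point; level, geometries and harmonic frequencies: B3LYP-D3(BJ)/def2-SVP; ideal gases, 298.15 K, 1 atm each; barriers count from the separated molecules. The Gibbs free energy of activation is the electronic barrier plus the changes in zero-point energy and thermal enthalpy, plus the entropy term, which is minus the temperature times the change in entropy. 8.7 kcal/mol in electronic energy, 21.4 kcal/mol in free energy: a correction of +12.7 kcal/mol. Two molecules become one unit at the saddle point, so free motion turns into vibration: the entropy term alone comes to +12.9 kcal/mol. 47 reactions of the class are counted: their median correction is +13.7 kcal/mol, and four of five run from +12.7 kcal/mol to +14.8 kcal/mol; here it lies at the lower end of that range. What to try on a further reaction of the class: add 13.7 kcal/mol, allow a margin of 1.1 kcal/mol; at least four cases in five stayed inside that. 8.7 kcal/mol plus 13.7 kcal/mol makes 22.4 kcal/mol; computed: 21.4 kcal/mol; the gap, 1.0 kcal/mol, lies inside the margin.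

How often such an estimate holds was counted on some computed cases of the class; for further cases it may hold less often.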